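Here is the step as drawn, `CC(=O)N(C)[C@@]1(C)C[C@@H:1]2[CH:5]=[CH:7][C@H:3]1[C:6](=O)[O:2]2>>O=[C:6]=[O:2].CC(=O)N(C)[C@@]1(C)C[CH:1]=[CH:5][CH:7]=[CH:3]1`: start with the groups that sit on or next to the reacting atoms. As drawn, from left to right, this step is a retro-Diels-Alder loss of carbon dioxide from the bicyclic adduct of a 2-pyrone and an alkene. What does C3 carry? It is a bridgehead carbon with one hydrogen, bonded to the carbonyl carbon C6, to the alkene carbon C7 and to a quaternary ring carbon. That neighbouring carbon bears a methyl group and a nitrogen, and the nitrogen in turn bears a methyl group and an acetyl group. And C1? It is the other bridgehead, again with one hydrogen, bonded to the ring oxygen O2, to the alkene carbon C5 and to a methylene group, which is joined to the quaternary carbon. You can now count three bridges of two atoms each between C1 and C3: C5 and C7, then O2 and C6, then the methylene and quaternary carbons. C6 also carries the carbonyl oxygen, and this bridge is the link of a cyclic ester. Which bonds have to go? C3-C6 breaks and C1-O2 breaks, and the bridge of C6 and O2 departs as carbon dioxide, in which O2-C6 rises to a double bond. What is new in the carbon ring? C3-C7 rises to a double bond, C5-C1 rises to a double bond, and C7-C5 drops to a single bond, giving a six-membered carbon ring in which C1 and C3 each bear one hydrogen and a double bond. Geometries from B3LYP-D3(BJ)/def2-SVP; on them electronic energies in the gas phase, barriers from the reactant at its lowest located minimum. From B3LYP-D3(BJ)/def2-SVP to ωB97M-V/def2-TZVP this step's barrier goes from 30.7 kcal/mol to 37.6 kcal/mol: by +6.9 kcal/mol. Among the 244 steps of its class computed alike the median move is +6.9 kcal/mol; between +6.3 kcal/mol and +7.3 kcal/mol lie eight of ten: this step lies inside that span. For a next step of this class computed alike, add the class's median to its barrier at B3LYP-D3(BJ)/def2-SVP and allow 0.6 kcal/mol either way for the barrier at ωB97M-V/def2-TZVP: the sum lay that near in eight of ten or more of the steps counted. This step's own barriers, 30.7 kcal/mol at B3LYP-D3(BJ)/def2-SVP and 37.6 kcal/mol at ωB97M-V/def2-TZVP, differ by 6.9 kcal/mol; adding the median gives 37.6 kcal/mol and leaves 0.0 kcal/mol: within the allowance. This step belongs to the 244 steps counted.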